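`Cl[C:8]1=[CH:5]C[CH:1]=[CH:9]1.COC(OC)[CH:3]=[O:2]`

The question: how does the group on C3 of an aldehyde change the barrier of its cycloaddition to a chlorinated cyclopentadiene, and which other quantity changes along with that barrier?

Start with the groups on the reacting atoms. The diene is the same throughout, `Cl[C:8]1=[CH:5]C[CH:1]=[CH:9]1`. Its ring carries chlorine on C8, and C8 stands next to the terminus C5, while the other terminus, C1, is bonded to C9, which bears a hydrogen. A methylene carbon links C5 and C1 inside the ring. The partner brings C3 and O2 as its carbonyl, and C3 bears one hydrogen and the group that varies. With the dimethoxymethyl member as the example, the step is drawn as `Cl[C:8]1=[CH:5]C[CH:1]=[CH:9]1.COC(OC)[CH:3]=[O:2]>>COC(OC)[C@@H:3]1[C@H:5]2C[C@H:1]([CH:9]=[C:8]2Cl)[O:2]1`.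

Two bonds form, C5-C3 and C1-O2, and the reacting atoms make up a ring of six atoms at the transition state. Of the bonds already present, C3-O2 drops to a single bond, C5-C8 drops to a single bond, C9-C1 drops to a single bond, and C8-C9 rises to a double bond. In the drawn product the chlorine remains on C8.

What differs is the one group on C3, and in all four members it sits directly on that carbonyl carbon. The aldehyde `COC([CH:3]=[O:2])OC` bears dimethoxymethyl, a carbon with two methoxy oxygens and one hydrogen. The aldehyde `[O:2]=[CH:3]C(F)F` bears difluoromethyl, a carbon with two fluorines and one hydrogen. These two have one thing in common as drawn: the carbon on C3 carries two like heteroatoms. The aldehyde `CCC[CH:3]=[O:2]` bears propyl, an unbranched chain of three carbons with carbon and hydrogen alone. The aldehyde `[O:2]=[CH:3]c1ncco1` bears oxazol-2-yl, a five-membered ring joined to C3 through the ring carbon that lies between the ring oxygen and the ring nitrogen.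

The forecaster reasoned that a carbonyl is a weak partner for a diene and that groups pulling electron density from C3 would help it. It thought that the difluoromethyl group would be a strong inductive acceptor, and it expected the lowest barrier there. It reasoned that the oxazol-2-yl ring would lower the empty orbital through conjugation, but it expected part of that conjugation to be lost as C3 pyramidalized, and that member should come second. The dimethoxymethyl group should withdraw only weakly through its two oxygens, so a place behind the oxazol-2-yl member was expected. The propyl group should donate electron density, and the forecaster expected the highest barrier there.

Energies need a convention: energies are given in electronic energy at ωB97M-V/def2-TZVP//B3LYP-D3(BJ)/def2-SVP in the gas phase and a barrier is counted from the separated molecules, unless something else is named. As for the four barriers, the blind forecast that the barriers would rise in the order the difluoromethyl member, the oxazol-2-yl member, the dimethoxymethyl member and the propyl member holds as far as the calculation tells them apart: in rising order of the barrier in electronic energy above the separated molecules at ωB97M-V/def2-TZVP//B3LYP-D3(BJ)/def2-SVP in the gas phase: the difluoromethyl member, 12.6 kcal/mol; the dimethoxymethyl member, 14.9 kcal/mol, and the oxazol-2-yl member, 15.7 kcal/mol, about the same; the propyl member, 20.2 kcal/mol. The whole series spans a range of 7.6 kcal/mol between the lowest and the highest value of the barrier in electronic energy above the separated molecules at ωB97M-V/def2-TZVP//B3LYP-D3(BJ)/def2-SVP in the gas phase in the series. Beside it stands a range of 8.7 kcal/mol between the lowest and the highest value of the barrier in electronic energy above the separated molecules at B3LYP-D3(BJ)/def2-SVP in the gas phase in the series.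

Now the reaction energies. In rising order of the reaction energy in electronic energy between the separate, relaxed molecules of the two sides at ωB97M-V/def2-TZVP//B3LYP-D3(BJ)/def2-SVP in the gas phase: the difluoromethyl member, -19.1 kcal/mol; the dimethoxymethyl member, -17.0 kcal/mol; the oxazol-2-yl member, -13.5 kcal/mol; the propyl member, -12.3 kcal/mol. Does the reaction energy go along with the barrier here? Among the four members, in every pair that differs in both, the lower barrier in electronic energy above the separated molecules at ωB97M-V/def2-TZVP//B3LYP-D3(BJ)/def2-SVP in the gas phase goes with the lower reaction energy between the separate, relaxed molecules of the two sides. The transition states themselves come next.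

The bond orders are of Wiberg's kind, in the IAO basis and the charges are IAO charges, at B3LYP-D3(BJ)/def2-SVP. The transition state is central in all four members. The two new bonds can be followed member by member. The two forming bonds have made 43% of their change in bond order on average at the transition state of the dimethoxymethyl member, and the two forming bonds have made 41% of their change in bond order on average at the transition state of the difluoromethyl member. The two forming bonds have made 44% of their change in bond order on average at the transition state of the propyl member, and the two forming bonds have made 47% of their change in bond order on average at the transition state of the oxazol-2-yl member.

How evenly the two new bonds change is a further quantity. The calculation yields a synchronicity of 0.77 at the transition state of the dimethoxymethyl member and a synchronicity of 0.75 at the transition state of the difluoromethyl member. Beside these stand a synchronicity of 0.81 at the transition state of the propyl member and a synchronicity of 0.88 at the transition state of the oxazol-2-yl member. Within the pair of new bonds, C5-C3 is further along than C1-O2 at the transition state of the difluoromethyl member. At the transition state of the propyl member, C5-C3 is further along than C1-O2, and at the transition state of the dimethoxymethyl member, C1-O2 is less advanced than C5-C3.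

The charges on the reacting atoms remain, with the members as the contrast. On the carbonyl pair the optimised structures carry a charge of 0.14 e on C3 at the transition state of the dimethoxymethyl member and a charge of -0.47 e on O2. The same two atoms then have a charge of 0.13 e on C3 at the transition state of the difluoromethyl member and a charge of -0.47 e on O2. Next come a charge of 0.16 e on C3 at the transition state of the propyl member and a charge of -0.48 e on O2. The carbonyl pair closes with a charge of 0.12 e on C3 at the transition state of the oxazol-2-yl member and a charge of -0.45 e on O2. At the terminal carbons of the diene stand a charge of -0.14 e on C5 at the transition state of the dimethoxymethyl member and a charge of 0.00 e on C1. The same termini have a charge of -0.15 e on C5 at the transition state of the difluoromethyl member and a charge of 0.00 e on C1. Next come a charge of -0.15 e on C5 at the transition state of the propyl member and a charge of 0.01 e on C1. The termini close with a charge of -0.15 e on C5 at the transition state of the oxazol-2-yl member and a charge of 0.02 e on C1.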